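`CS[C:3](=[S:6])[O:5][c:2]1cccc(-c2ccccc2F)c1`

The central carbon C3 of the starting material bears three groups: a methylsulfanyl group, a doubly bonded sulfur S6 and an oxygen O5. O5 is in turn bonded to C2, a carbon of a benzene ring, and the ring position meta to C2 carries a second benzene ring with fluorine next to the link between the rings. The reaction as drawn is `CS[C:3](=[S:6])[O:5][c:2]1cccc(-c2ccccc2F)c1>>CS[C:3]([S:6][c:2]1cccc(-c2ccccc2F)c1)=[O:5]`. The step drawn here, read from left to right, is a 1,3 shift of an aryl group from oxygen to sulfur in O-aryl thiono compounds. In the drawing, C2-S6 forms and C2-O5 breaks, while O5-C3 rises to a double bond and C3-S6 drops to a single bond. The methylsulfanyl group sits on C3 on both sides.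

The saddle point and the minima on both sides were optimised at B3LYP-D3(BJ)/def2-SVP, and every other level in this discussion is a single point on those geometries. How high is the barrier at the geometry's own level, and how far does the number differ at the other levels? Where does the product lie relative to the reactant at each of them? Unless something else is named, an energy here is an electronic energy at B3LYP-D3(BJ)/def2-SVP in the gas phase and a barrier is counted from the reactant at its lowest located minimum.

The shifts come first. Going from B3LYP-D3(BJ)/def2-SVP to B3LYP/6-31G(d)//B3LYP-D3(BJ)/def2-SVP, in electronic energy in the gas phase, moves the barrier, counted from the reactant at its lowest located minimum, by 0.5 kcal/mol: the two values count as about the same. Next, going from B3LYP-D3(BJ)/def2-SVP to B3LYP-D3(BJ)/6-31G(d)//B3LYP-D3(BJ)/def2-SVP, in electronic energy in the gas phase, moves the barrier, counted from the reactant at its lowest located minimum, by 0.8 kcal/mol: the two values count as about the same. For the single point with another functional on the basis set of the geometry's own level, going from B3LYP-D3(BJ)/def2-SVP to PBE0-D3(BJ)/def2-SVP//B3LYP-D3(BJ)/def2-SVP, in electronic energy in the gas phase, moves the barrier, counted from the reactant at its lowest located minimum, by 1.0 kcal/mol: the two values count as about the same. Then, going from B3LYP-D3(BJ)/def2-SVP to ωB97X-D/6-311+G(d,p)//B3LYP-D3(BJ)/def2-SVP, in electronic energy in the gas phase, raises the barrier, counted from the reactant at its lowest located minimum, by 1.5 kcal/mol. Finally, going from B3LYP-D3(BJ)/def2-SVP to ωB97X-D/def2-SVP//B3LYP-D3(BJ)/def2-SVP, in electronic energy in the gas phase, raises the barrier, counted from the reactant at its lowest located minimum, by 4.2 kcal/mol.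

Now the barriers themselves, taken level by level in that order. With the saddle point and the minima on both sides kept as optimised at B3LYP-D3(BJ)/def2-SVP, the barrier in electronic energy above the reactant at its lowest located minimum in the gas phase comes to 40.3 kcal/mol at B3LYP-D3(BJ)/def2-SVP, 39.8 kcal/mol at B3LYP/6-31G(d), 39.5 kcal/mol at B3LYP-D3(BJ)/6-31G(d), 41.3 kcal/mol at PBE0-D3(BJ)/def2-SVP, 41.8 kcal/mol at ωB97X-D/6-311+G(d,p) and 44.5 kcal/mol at ωB97X-D/def2-SVP.

Now the reaction energies, in the same order of levels. For the geometry's own level, the calculation finds a reaction energy of -14.1 kcal/mol between the reactant and the product, each at its lowest located minimum, in electronic energy at B3LYP-D3(BJ)/def2-SVP in the gas phase. The first of the single points gives a reaction energy of -13.4 kcal/mol between the reactant and the product, each at its lowest located minimum, in electronic energy at B3LYP/6-31G(d)//B3LYP-D3(BJ)/def2-SVP in the gas phase. Next comes a reaction energy of -13.8 kcal/mol between the reactant and the product, each at its lowest located minimum, in electronic energy at B3LYP-D3(BJ)/6-31G(d)//B3LYP-D3(BJ)/def2-SVP in the gas phase. The single point after it gives a reaction energy of -14.3 kcal/mol between the reactant and the product, each at its lowest located minimum, in electronic energy at PBE0-D3(BJ)/def2-SVP//B3LYP-D3(BJ)/def2-SVP in the gas phase. Then stands a reaction energy of -15.5 kcal/mol between the reactant and the product, each at its lowest located minimum, in electronic energy at ωB97X-D/6-311+G(d,p)//B3LYP-D3(BJ)/def2-SVP in the gas phase. The series closes with a reaction energy of -13.8 kcal/mol between the reactant and the product, each at its lowest located minimum, in electronic energy at ωB97X-D/def2-SVP//B3LYP-D3(BJ)/def2-SVP in the gas phase.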